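Study notes on one step, for my own later use: `[Br:9][CH2:6]CCC[N:1]1[C@@]2([C@]3([C@@H](C1)c1ccccc1)C(=O)OC(=N3)c1ccccc1)C(Nc1c2cccc1)=O>>c1ccc2c(NC(=O)[C@]23[N+:1]2([CH2:6]CCC2)C[C@H]([C@@]32N=C(OC2=O)c2ccccc2)c2ccccc2)c1.[Br-:9]`.

The forecaster reasoned that a neutral molecule becoming an ion pair in the gas phase would have only itself to stabilise the growing charges. In kind, the step is a ring closure in which an amine displaces bromide from its own chain.

Reading the drawing: in the reactant a ring nitrogen, N1, carries a chain of four carbons, and the terminal carbon C6 bears Br9. N1-C6 forms and C6-Br9 breaks. In the product N1 carries a formal positive charge and bromide stands apart as an anion. The new ring has five members.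

Back to the forecast. The forecaster pictured a strongly polar transition state. It reasoned that the four-carbon tether would hold the nitrogen close to C6, so that closing the ring should be favourable. It also reasoned that backside attack would need a nearly linear arrangement of nitrogen, carbon and bromine, and that the short tether could only approximate one. The forecaster judged the nitrogen a poor nucleophile, with its electron density reduced by the amide carbonyl and the aryl group on the neighbouring spiro carbon. These effects were thought to raise the barrier. It expected bromide to be a good leaving group, and it thought the departing anion could find stabilisation from the lactam and lactone groups and from the positive region around the nitrogen. The forecaster inferred its barrier from simple amine alkylations by bromides in the gas phase. For the transition state it expected C6-Br9 to be stretched past its normal length and N1-C6 to be longer than a finished ammonium bond.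

A neural network potential named OrbMol v2 produced geometries and energies. Numbers mean gas-phase electronic energy, measured from the minimum on the reactant side.

How high is the climb? The calculation shows a 35.4 kcal/mol barrier. The blind forecast of 24.0 kcal/mol for the barrier ended up 11.4 kcal/mol too low. For the step as a whole there is a 9.9 kcal/mol reaction energy, from one end of the path to the other, where the products stay together as an ion pair. The path started from one starting conformer.

Now the changing bonds. GFN2-xTB gave the bond orders, of Wiberg's kind. The two bonds carry a bond order of 0.39 for N1-C6 at the transition state and a bond order of 0.49 for C6-Br9.

The breaking bond has C6-Br9 of length 1.95 Å at the reactant end and a C6-Br9 distance of 2.56 Å at the saddle. The guess of 2.60 Å for C6-Br9 was 0.04 Å too long. The new bond has N1-C6 at 1.52 Å at the end of the path and an N1-C6 distance of 1.96 Å at the saddle point. The forecast of 2.03 Å for N1-C6 was 0.07 Å too long. The potential imitates ωB97M-V/def2-TZVPD. The uphill reaction energy belongs to the gas phase. A polar solvent stabilises the ammonium and bromide ions, and there such a ring closure runs downhill.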